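`C[C@:9]12C[C@H](C(F)(F)F)[C@H:1]([CH:2]=[N:6]1)[N:3]=[N:7]2`

Two bonds have to break in this step, C9-N7 and N3-C1, and you can read them off the reaction as drawn: `C[C@:9]12C[C@H](C(F)(F)F)[C@H:1]([CH:2]=[N:6]1)[N:3]=[N:7]2>>C[C:9]1=[N:6][CH:2]=[CH:1][C@@H](C(F)(F)F)C1.[N:3]#[N:7]`. Now look at what else changes along the ring. C9-N6 rises to a double bond, C1-C2 rises to a double bond, C2-N6 drops to a single bond, and N7-N3 rises to a triple bond. Where do the two nitrogens go? N3 and N7 leave as `N#N`. What remains is `CC1=NC=C[C@@H](C(F)(F)F)C1`, a six-membered ring that carries a methyl group and a trifluoromethyl group.

As drawn, from left to right, this step is a retro-Diels-Alder loss of dinitrogen from the bicyclic adduct of an azine and an alkene.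

So what is open for you? How high is the saddle point between these structures? When somebody quotes "the barrier", which number do they mean? Does that number move as you pass from one kind of energy to the next?

Let us fix our terms before we look at any figure: the level is ωB97M-V/def2-TZVP//B3LYP-D3(BJ)/def2-SVP in the gas phase and the energies are given in electronic energy, unless something else is named; a barrier is counted from the reactant at its lowest located minimum. For this saddle point, the calculation gives a 10.0 kcal/mol barrier in electronic energy above the reactant at its lowest located minimum at ωB97M-V/def2-TZVP//B3LYP-D3(BJ)/def2-SVP in the gas phase.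

Now take the next kind of energy. Zero-point energy is the vibrational energy that a molecule keeps even in its lowest vibrational state. With that term included, the saddle point stands at an 8.2 kcal/mol barrier in electronic energy with zero-point energy above the reactant at its lowest located minimum at ωB97M-V/def2-TZVP//B3LYP-D3(BJ)/def2-SVP in the gas phase. Seen as a shift, going from electronic energy to electronic energy with zero-point energy at B3LYP-D3(BJ)/def2-SVP in the gas phase lowers the barrier, counted from the reactant at its lowest located minimum, by 1.8 kcal/mol.

What comes after that? Enthalpy does, and here you read an 8.5 kcal/mol barrier in enthalpy above the reactant at its lowest located minimum at ωB97M-V/def2-TZVP//B3LYP-D3(BJ)/def2-SVP in the gas phase.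

Then you reach free energy, where the calculation has a 7.9 kcal/mol barrier in free energy (harmonic, 1 atm) above the reactant at its lowest located minimum at ωB97M-V/def2-TZVP//B3LYP-D3(BJ)/def2-SVP in the gas phase. As a shift, going from electronic energy to free energy (harmonic, 1 atm) at B3LYP-D3(BJ)/def2-SVP in the gas phase lowers the barrier, counted from the reactant at its lowest located minimum, by 2.1 kcal/mol.

And the low modes? Treat them after Grimme, and the step shows a 7.9 kcal/mol barrier in free energy (low modes after Grimme, 1 atm) above the reactant at its lowest located minimum at ωB97M-V/def2-TZVP//B3LYP-D3(BJ)/def2-SVP in the gas phase.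

What about the standard state? Change it, and you meet a 7.9 kcal/mol barrier in free energy (harmonic, 1 M) above the reactant at its lowest located minimum at ωB97M-V/def2-TZVP//B3LYP-D3(BJ)/def2-SVP in the gas phase. With both choices in place, the saddle point has a 7.9 kcal/mol barrier in free energy (low modes after Grimme, 1 M) above the reactant at its lowest located minimum at ωB97M-V/def2-TZVP//B3LYP-D3(BJ)/def2-SVP in the gas phase.

Where does the step lead? The calculation finds a reaction energy of -35.5 kcal/mol in electronic energy between the minima at the two ends of the path at B3LYP-D3(BJ)/def2-SVP in the gas phase. The step shows a reaction energy of -37.5 kcal/mol in electronic energy between the minima at the two ends of the path at ωB97M-V/def2-TZVP//B3LYP-D3(BJ)/def2-SVP in the gas phase.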